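The forecaster's first thought on seeing the structures was that the two molecules should be a matched pair. They are these: `COC(=O)[N:7]=[N+:4]=[N-:2].CCO[C:1]1=[CH:3]CCC1>>CCO[C@@:1]12CCC[C@@H:3]1[N:7](C(=O)OC)[N:4]=[N:2]2`. The step drawn here, read from left to right, is a 1,3-dipolar cycloaddition of an azide to an alkene. Partner A is `COC(=O)[N:7]=[N+:4]=[N-:2]`, which bears N2, N4 and N7, and partner B is `CCO[C:1]1=[CH:3]CCC1`, which bears C1 and C3.

Partner A carries the ester group on N7, and N2 is the far end of its chain of three nitrogens. Partner B carries the ethoxy group on C1, and C3 is the ring carbon at the other end of the double bond. Two bonds form, N7-C3 and N2-C1. The product holds a five-membered ring made of C1, C3, N7, N4 and N2, fused to the carbocycle of partner B.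

The forecaster reasoned that the ethoxy group should push density onto C3. It reasoned that the ester group should drain density from the azide. The forecaster inferred that C3 should reach toward N7, and that N2 should pair with C1, which probably has the polarity backwards, since the electrophilic end of an azide is the terminal nitrogen, here N2. The forecaster expected its supposed polarization to make N7-C3 the shorter contact at the saddle point, with N2-C1 lagging. The forecaster argued that the ethoxy and ester groups should both ease the barrier. It expected the bending of the azide to cost energy all the same. The forecaster concluded that the transition state would be central, with one forming bond advanced and the other only beginning.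

What has to be known before any of this can be tested? The path itself comes before its details. Does it pass through an intermediate? The path runs in one stage, and along the path N2-C1 and N7-C3 change together.

How close has C3 come to N7 at the saddle point? The optimised structure has N7-C3 measuring 2.19 Å at the transition state. The forecast of 2.05 Å for N7-C3 proved 0.14 Å too short, which counts as a hit. And the other contact? The same structure holds N2-C1 measuring 2.25 Å. The forecast of 2.45 Å for N2-C1 proved 0.20 Å too long.

A distance means little without a yardstick. The finished ring supplies one, with N7-C3 measuring 1.46 Å at the product end of the path and N2-C1 measuring 1.49 Å.

A distance is also only one measure of a contact, and the other needs a definition: by bond order is meant the Wiberg bond order in the IAO basis, by charge the IAO charge, at B3LYP-D3(BJ)/def2-SVP. The saddle point carries N7-C3 with a bond order of 0.28 at the transition state and N2-C1 with a bond order of 0.29. What of the bonds inside the two partners? The same geometry has N7-N4 with a bond order of 1.34, N4-N2 with a bond order of 2.13 and C3-C1 with a bond order of 1.44.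

How far along the way do those forming contacts stand? N7-C3 has covered 30% of the way to its product bond order, and N2-C1 has covered 31% of the way to its product bond order. The two are more nearly in step than in the forecast, which had one advanced and the other only beginning. On average the two forming bonds stand at 30% of their change in bond order. As to the look of the saddle point, the blind forecast that the transition state would be central does not hold: the saddle point is early.

Has charge passed between the partners by then? Partner A has taken up 0.20 e of charge at the transition state, and partner B has given up 0.20 e of charge at the transition state. Which pair of frontier orbitals stands closer? The gap from the HOMO of partner A to the LUMO of partner B at B3LYP-D3(BJ)/def2-SVP, 9.2 eV, is larger than the gap from the HOMO of partner B to the LUMO of partner A at B3LYP-D3(BJ)/def2-SVP, 4.1 eV.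

Energy comes next, and it needs a convention: here the level is B3LYP-D3(BJ)/def2-TZVP//B3LYP-D3(BJ)/def2-SVP in the gas phase, energies are told in free energy (low modes after Grimme, 1 M) and a barrier is measured from the complex of the two partners, save where something else is named. What does it cost to bring each partner to its shape at the saddle point? The electronic distortion energy of partner B at B3LYP-D3(BJ)/def2-SVP in the gas phase, 10.3 kcal/mol, is smaller than that of partner A, 25.3 kcal/mol. Against that cost stands an electronic interaction energy of -19.6 kcal/mol between the two distorted partners at the transition state at B3LYP-D3(BJ)/def2-SVP in the gas phase.

What does the full step yield? The two ends of the path are separated by a -18.3 kcal/mol reaction energy between the minima at the two ends of the path, in free energy (low modes after Grimme, 1 M) at B3LYP-D3(BJ)/def2-TZVP//B3LYP-D3(BJ)/def2-SVP in the gas phase.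

The remaining question is how high the climb is. Counted from the separated molecules, the calculation has a barrier of 15.9 kcal/mol above the separated molecules, in electronic energy at B3LYP-D3(BJ)/def2-SVP in the gas phase. Counted from the complex, the climb comes out as a barrier of 22.1 kcal/mol above the complex of the two partners, in free energy (low modes after Grimme, 1 M) at B3LYP-D3(BJ)/def2-TZVP//B3LYP-D3(BJ)/def2-SVP in the gas phase. The blind forecast of 22.0 kcal/mol for the barrier in free energy (low modes after Grimme, 1 M) above the complex of the two partners at B3LYP-D3(BJ)/def2-TZVP//B3LYP-D3(BJ)/def2-SVP in the gas phase proved 0.1 kcal/mol too low, which counts as a hit. For steps of this kind the more reliable ωB97M-V/def2-TZVP puts the reaction energy about 11 kcal/mol lower than B3LYP-D3(BJ)/def2-TZVP does, which would make it about -29 kcal/mol in free energy for this step. For steps much like this one ωB97M-V/def2-TZVP puts the barrier above the complex of the two partners about 3 kcal/mol higher than B3LYP-D3(BJ)/def2-TZVP does.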